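At the reactant end of the path every bond still stands as drawn on the left of the reaction: `c1coc(C[C:1](Cc2ncco2)=[O+:6][O-:7])n1.C[OH:4]>>C[O:4][C:1](Cc1ncco1)(Cc1ncco1)[O:6][OH:7]`. As drawn, from left to right, this step is a gas-phase addition of the O-H bond of a single water or alcohol molecule across a carbonyl oxide.

Trust the drawing only for what it shows. C1 carries two methylene groups, and each of these leads to a five-membered ring with one oxygen and one nitrogen in it. Both rings appear unchanged on the two sides of the equation. C1 is double-bonded to O6; O6 bears the formal plus charge, and O7, the terminal oxygen, bears the formal minus charge. The alcohol brings O4, with its methyl group and H4. On the right, C1 holds O4 and O6, O6 holds O7, O7 holds the former H4, and the formal charges are gone. So two bonds must form, C1-O4 and O7-H4, and one must break, O4-H4, while C1-O6 drops to a single bond. Heights and the order of events lie outside the drawing.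

Fix the terms now: barriers are counted from the complex of the two partners; unless something else is named they are given in electronic energy, in the gas phase, at B3LYP-D3(BJ)/def2-SVP. Bond orders are Wiberg bond orders in the IAO basis and charges are IAO charges.

How long are C1-O4, O7-H4 and O4-H4 at the opening of the stretch in which they change, and what does that point cost? 1% into the stretch of the path in which the bonds change, the electronic energy at B3LYP-D3(BJ)/def2-SVP in the gas phase stands at 6.0 kcal/mol above the complex of the two partners; C1-O4 is 2.34 Å long (bond order 0.11), O7-H4 is 1.75 Å long (0.13), O4-H4 is 1.00 Å long (0.74).

Where on the path does the transition state stand? The transition state comes at 34% of the stretch of the path in which the bonds change. How high is it? The transition state carries a barrier of 8.3 kcal/mol in electronic energy above the complex of the two partners at B3LYP-D3(BJ)/def2-SVP in the gas phase. A sceptic wants a second opinion, and there is a barrier of 8.0 kcal/mol in electronic energy above the complex of the two partners at ωB97M-V/def2-TZVP//B3LYP-D3(BJ)/def2-SVP in the gas phase.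

How much of the change in bond order has been made at that saddle point? The three forming and breaking bonds have made 26% of their change in bond order at the transition state, on average: by that measure (under 40% early, over 60% late) it is early; where it lies on the way, in per cent of the stretch, is another measure. Between O7-H4 and O4-H4, which one stands further along there? O7-H4 and O4-H4 are about equally far along at the transition state.

Where does H4 sit at the middle of the stretch, on O4 or on O7? 50% into the stretch of the path in which the bonds change, the electronic energy at B3LYP-D3(BJ)/def2-SVP in the gas phase stands at 0.7 kcal/mol above the complex of the two partners; C1-O4 is 1.92 Å long (bond order 0.57), O7-H4 is 1.04 Å long (0.65), O4-H4 is 1.46 Å long (0.23).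

At 50% of that stretch the path is not yet at its end: the energy there lies 30.7 kcal/mol above the minimum at the product end of the path. For the whole step the calculation gives a reaction energy in electronic energy between the minima at the two ends of the path at B3LYP-D3(BJ)/def2-SVP in the gas phase that comes to -30.0 kcal/mol.

Do O7-H4 and O4-H4 change one after the other, or as a pair? Along the path O7-H4 and O4-H4 change together. Where does each of the two reach the middle of its change? O7-H4 reaches half of its change at 43% of the stretch of the path in which the bonds change, and O4-H4 reaches half of its change at 44% of that stretch. And C1-O4, the new bond to the central carbon? C1-O4 reaches half of its change at 44% of that stretch.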